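Two bonds have to be made in `Br[c:9]1[cH:2][cH:1]o[cH:7]1.C[C:8](c1ncco1)=[S:5]>>C[C@@:8]1(c2ncco2)[C@@H:1]2O[C@@H:7]([C:9](Br)=[CH:2]2)[S:5]1`: C1-C8 and C7-S5. No bond breaks outright. C8-S5 drops to a single bond. C1-C2 and C9-C7 each drop to a single bond, and C2-C9 rises to a double bond. As drawn, from left to right, this step is a hetero-Diels-Alder reaction of a diene with a thiocarbonyl compound.

I read the partners next. C1 and C7 are the two ring carbons bonded to the oxygen of the furan ring. C9 carries the bromine. C8 carries a methyl group and an oxazole ring, and S5 is doubly bonded to it. In the transition state the reacting atoms form a ring of six atoms, and the path is exo.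

I want the height of this saddle point. That sounds like one question, so I split it. Which kind of energy do I quote? From what do I count? Where does the step end?

I settle the convention now: here the level is ωB97M-V/def2-TZVP//B3LYP-D3(BJ)/def2-SVP in the gas phase, energies are told in electronic energy and a barrier is measured from the separated molecules, save where something else is named. On that footing the calculation finds a barrier of 10.2 kcal/mol at ωB97M-V/def2-TZVP//B3LYP-D3(BJ)/def2-SVP in the gas phase, in electronic energy, above the separated molecules.

Now I go through the kinds of energy, one at a time. Zero-point energy is the vibrational energy that a molecule keeps even in its lowest state. With that term in, the computed value is a barrier of 11.3 kcal/mol at ωB97M-V/def2-TZVP//B3LYP-D3(BJ)/def2-SVP in the gas phase, in electronic energy with zero-point energy, above the separated molecules. Enthalpy is next, and here I have a barrier of 10.8 kcal/mol at ωB97M-V/def2-TZVP//B3LYP-D3(BJ)/def2-SVP in the gas phase, in enthalpy, above the separated molecules. Free energy comes after that. The harmonic treatment gives a barrier of 25.0 kcal/mol at ωB97M-V/def2-TZVP//B3LYP-D3(BJ)/def2-SVP in the gas phase, in free energy (harmonic, 1 atm), above the separated molecules. I change the treatment of the low modes and reach a barrier of 25.8 kcal/mol at ωB97M-V/def2-TZVP//B3LYP-D3(BJ)/def2-SVP in the gas phase, in free energy (low modes after Grimme, 1 atm), above the separated molecules.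

Then I change the standard state. The harmonic treatment now stands at a barrier of 23.1 kcal/mol at ωB97M-V/def2-TZVP//B3LYP-D3(BJ)/def2-SVP in the gas phase, in free energy (harmonic, 1 M), above the separated molecules. The treatment of the low modes stands at a barrier of 23.9 kcal/mol at ωB97M-V/def2-TZVP//B3LYP-D3(BJ)/def2-SVP in the gas phase, in free energy (low modes after Grimme, 1 M), above the separated molecules.

Now the starting point. The two partners form a complex, a minimum at the start of the path, and I count from it. Here the calculation places a barrier of 15.7 kcal/mol at ωB97M-V/def2-TZVP//B3LYP-D3(BJ)/def2-SVP in the gas phase, in electronic energy, above the complex of the two partners. The same saddle point, in free energy, stands at a barrier of 19.7 kcal/mol at ωB97M-V/def2-TZVP//B3LYP-D3(BJ)/def2-SVP in the gas phase, in free energy (harmonic, 1 M), above the complex of the two partners.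

I also want the gap between the two zeros, and for that I turn to the level of the geometry. Counted from the complex of the two partners the barrier in electronic energy at B3LYP-D3(BJ)/def2-SVP in the gas phase is 7.6 kcal/mol higher than counted from the separated molecules. Keep basis-set superposition in mind: with a double-zeta basis, partners that sit close use each other's basis functions, so the complex and the saddle point both come out a few kcal/mol too low relative to the separated molecules.

Last, where does the step lead? The path has a 0.6 kcal/mol reaction energy at B3LYP-D3(BJ)/def2-SVP in the gas phase, in electronic energy, between the minima at the two ends of the path. It also has a -7.0 kcal/mol reaction energy at ωB97M-V/def2-TZVP//B3LYP-D3(BJ)/def2-SVP in the gas phase, in electronic energy, between the minima at the two ends of the path.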